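At the reactant end of the path stand two separate molecules, the two on the left of this scheme: `C[c:3]1[n:8][cH:10][cH:6][n:5][n:2]1.N#CC[CH:7]=[CH2:9]>>C[C@:3]12[N:8]=[CH:10][C@H:6]([N:5]=[N:2]1)[CH2:9][C@@H:7]2CC#N`. The step drawn here, read from left to right, is a Diels-Alder reaction of an azine with an alkene.

The azine is `C[c:3]1[n:8][cH:10][cH:6][n:5][n:2]1`, a six-membered ring with three nitrogen atoms, N2, N5 and N8, and three carbon atoms, C3, C6 and C10. C3 carries the methyl group and is bonded to both N2 and N8. C6 and C10 are neighbours, and each carries a hydrogen. N2 and N5 are neighbours as well, and N5 is bonded to C6. C3 and C6 lie opposite each other in the ring. The alkene is `[CH2:9]=[CH:7]CC#N`. C7 and C9 share its double bond; C9 is a methylene end, and C7 carries a methylene group that bears the cyano group.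

Which bonds must change on the way to `C[C@@:3]12[N:8]=[CH:10][C@@H:6]([CH2:9][C@@H:7]1CC#N)[N:5]=[N:2]2`? Two bonds form, C3-C7 and C6-C9. In the drawn product, C3 and C6 are linked by three bridges of two atoms each, and these bridges are N2-N5, N8-C10 and C7-C9. C7-C9 drops to a single bond. C3-N2, N5-C6, C3-N8 and C10-C6 each drop to a single bond as well. N2-N5 and N8-C10 each rise to a double bond.

Where do the four atoms of the two new bonds stand near the start of the stretch in which the bonds change? What follows is electronic energy at B3LYP-D3(BJ)/def2-SVP in the gas phase wherever nothing else is named, with each barrier counted from the complex of the two partners. The bond orders are of Wiberg's kind, in the IAO basis. In the calculation, at 2% of the stretch of the path in which the bonds change the electronic energy at B3LYP-D3(BJ)/def2-SVP in the gas phase is 10.9 kcal/mol above the complex of the two partners, with C3-C7 at 2.65 Å (bond order 0.05), C6-C9 at 2.61 Å (0.06).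

Where on the path does the transition state lie? The transition state lies at 53% of the stretch of the path in which the bonds change. Judged by how far the bond changes have come, the transition state is central.

How high is that transition state? The calculation places it at a 23.7 kcal/mol barrier in electronic energy above the complex of the two partners at B3LYP-D3(BJ)/def2-SVP in the gas phase. Beside this stands a 25.6 kcal/mol barrier in electronic energy above the complex of the two partners at ωB97M-V/def2-TZVP//B3LYP-D3(BJ)/def2-SVP in the gas phase.

In how many stages does the path run? The path runs in one stage.

Do the two new bonds change together or one after the other? The calculation places each of them on the path: C3-C7 reaches half of its change at 61% of the stretch of the path in which the bonds change, and C6-C9 reaches half of its change at 56% of that stretch.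

What do the same two distances look like on the far side of the transition state? Along the computed path, at 74% of the stretch of the path in which the bonds change the electronic energy at B3LYP-D3(BJ)/def2-SVP in the gas phase is 16.4 kcal/mol above the complex of the two partners, with C3-C7 at 2.01 Å (bond order 0.63), C6-C9 at 1.84 Å (0.73). At 74% of that stretch the path is not yet at its end: the energy there lies 24.9 kcal/mol above the minimum at the product end of the path. The step has a reaction energy of -8.5 kcal/mol in electronic energy between the minima at the two ends of the path at B3LYP-D3(BJ)/def2-SVP in the gas phase. B3LYP-D3(BJ)/def2-SVP puts this step's reaction energy too high: on the same geometries ωB97M-V/def2-TZVP gives -14.2 kcal/mol.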